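What would you make of this step if you had only the drawing in front of you? The forecaster thought at once of a shift of an amino group from one carbon of an amidine to the other. Here is the reaction with its labels: `C/[C:6](N)=[N:2]\[CH:4](N)[NH:9]C>>C[C:6](N)(/[N:2]=[CH:4]/N)[NH:9]C`.

Let us read the drawing ourselves. In the reactant `C[NH:9][CH:4](N)/[N:2]=[C:6](\C)N`, the methylamino nitrogen N9 is bonded to C4, which also bears a hydrogen and an amino group. C4 is singly bonded to N2, and N2 is doubly bonded to C6, which bears a methyl group and an amino group. In the product `C[NH:9][C:6](C)(N)/[N:2]=[CH:4]/N`, N9 is bonded to C6. So N9-C6 forms and C4-N9 breaks. C6-N2 drops to a single bond, and C4-N2 rises to a double bond. Which atoms make up the reacting ring? C4, N2, C6 and N9, a ring of four atoms.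

Now the reasoning from the structures alone. The forecaster pictured N9 partly bound to both carbons at once in that four-membered ring. The forecaster reasoned that such a ring forces poor overlap, so that the shift should be costly. It reasoned that the amino groups on the two carbons would help somewhat, because they could stabilise positive character on the carbon that gives up the nitrogen. The forecaster argued that the lone pair of N9 would lend the attack on C6 some nucleophilic character. Even with this help the forecaster expected the barrier to stay high.

What about the position of the transition state? The forecaster judged that the two sides should be close to mirror images, each with one orthoamide carbon and one amidine carbon. It reasoned that the step would therefore be about thermoneutral, so that the transition state should be central. The two bonds to N9 were expected to be alike in length and strongly stretched.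

Now the calculation, geometry first. The saddle point shows lengths of 1.76 Å for N9-C6 and 1.76 Å for C4-N9 at the transition state. A word on terms before the bond orders: by bond order is meant the Wiberg bond order in the IAO basis, by charge the IAO charge, at B3LYP-D3(BJ)/def2-SVP on the data set's geometries. The calculation gives N9-C6 with a bond order of 0.62 at the transition state and C4-N9 with a bond order of 0.61. For the two ring bonds to N2 it gives C6-N2 with a bond order of 1.13 and C4-N2 with a bond order of 1.21. On how much of the change is done: on average the two forming and breaking bonds stand at 51% of their change in bond order.

How high is the barrier? A convention comes before any energy: barriers are counted from the reactant as the data set optimised it on its own; unless something else is named they are given in electronic energy, in the gas phase, at B3LYP-D3/TZVP. The energies are the RGD1 data set's own, at B3LYP-D3/TZVP; the set assigned the saddle point to this reaction with a trained classifier and reports no path followed from it at a DFT level; bond orders and charges are ours, at B3LYP-D3(BJ)/def2-SVP on the data set's geometries. The calculation gives a barrier of 49.5 kcal/mol in electronic energy at B3LYP-D3/TZVP in the gas phase (above the reactant as the data set optimised it on its own). Between the two sides it gives a reaction energy of 2.1 kcal/mol in electronic energy at B3LYP-D3/TZVP in the gas phase (between the molecules of the two sides, each as the data set optimised it on its own). For the way back it gives a reverse barrier of 47.4 kcal/mol in electronic energy at B3LYP-D3/TZVP in the gas phase (above the product as the data set optimised it on its own).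

Now you can go through the guesses one at a time. On the barrier: the blind forecast of 38.0 kcal/mol for the barrier in electronic energy at B3LYP-D3/TZVP in the gas phase (above the reactant as the data set optimised it on its own) came out 11.5 kcal/mol too low. On the position of the saddle point: the blind forecast that the transition state would be central holds: the saddle point is central. On the forming bond: the blind forecast of 1.98 Å for N9-C6 at the transition state came out 0.22 Å too long. On the breaking bond: the forecast of 1.98 Å for C4-N9 came out 0.22 Å too long.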